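A: Start with the bonds. The step as drawn is `O=[c:9]1[o:7][n:2][c:1](-[c:3]2ccc(-c3c(F)c(F)c(F)c(F)c3F)cc2)[o:5]1>>O=[C:9]=[O:7].Fc1c(F)c(F)c(-c2cc[c:3]([N:2]=[C:1]=[O:5])cc2)c(F)c1F`, and in it C3-N2 forms while C3-C1, N2-O7 and C9-O5 break.

B: Read that off the structures for me. What does the reactant look like around those atoms?

A: The ring has five atoms: C9, O7, N2, C1 and O5. C9 carries a carbonyl oxygen. C1 carries the aryl ring through C3, and that aryl ring has a pentafluorophenyl group opposite C3.

B: And on the product side?

A: C9 ends up in carbon dioxide with O7 and its carbonyl oxygen, and O7-C9 rises to a double bond. C3 ends up on N2, and C1-O5 rises to a double bond in the isocyanate group.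

A: As drawn, from left to right, this step is a loss of carbon dioxide from a dioxazolone to an isocyanate (the Lossen type).

B: Where was the geometry found?

A: The saddle point and the minima on both sides were optimised at B3LYP-D3(BJ)/def2-SVP. The levels M06-2X/6-311+G(d,p) and ωB97X-D/6-311+G(d,p) are single points on those geometries.

B: That leaves two open questions. What does going to each of those levels do to the barrier, and how high is the barrier at each?

A: Take the shifts in that order. For the energies, what follows is electronic energy at B3LYP-D3(BJ)/def2-SVP in the gas phase wherever nothing else is named, with each barrier counted from the reactant at its lowest located minimum.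

B: What happens at the first of the two levels?

A: In the calculation, set against B3LYP-D3(BJ)/def2-SVP, M06-2X/6-311+G(d,p)//B3LYP-D3(BJ)/def2-SVP raises the barrier, counted from the reactant at its lowest located minimum, by 4.9 kcal/mol, both in electronic energy in the gas phase.

B: And at the other one?

A: By the same calculation, set against B3LYP-D3(BJ)/def2-SVP, ωB97X-D/6-311+G(d,p)//B3LYP-D3(BJ)/def2-SVP moves the barrier, counted from the reactant at its lowest located minimum, by 0.9 kcal/mol, which counts as about the same, both in electronic energy in the gas phase.

B: Now the barriers themselves, in the same order of levels. How high is the saddle point?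

A: As computed, keeping the structures of the saddle point and of the minima on both sides as B3LYP-D3(BJ)/def2-SVP gave them, the barrier in electronic energy above the reactant at its lowest located minimum in the gas phase is 42.4 kcal/mol at B3LYP-D3(BJ)/def2-SVP, 47.3 kcal/mol at M06-2X/6-311+G(d,p) and 43.4 kcal/mol at ωB97X-D/6-311+G(d,p).

B: What do the two sides of the reaction come to, taken as separate molecules?

A: The calculation has a -41.6 kcal/mol reaction energy in electronic energy between the separate, relaxed molecules of the two sides at B3LYP-D3(BJ)/def2-SVP in the gas phase. Next stands a -42.3 kcal/mol reaction energy in electronic energy between the separate, relaxed molecules of the two sides at M06-2X/6-311+G(d,p)//B3LYP-D3(BJ)/def2-SVP in the gas phase. The third entry is a -45.0 kcal/mol reaction energy in electronic energy between the separate, relaxed molecules of the two sides at ωB97X-D/6-311+G(d,p)//B3LYP-D3(BJ)/def2-SVP in the gas phase.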